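Start with the drawings. In `CCC/[C:6](C)=[S+:7]/[O-:1]`, C6 carries a propyl group and a methyl group and is double-bonded to S7. S7 has the formal positive charge, and O1, bonded to S7 alone, has the formal negative one. The two ends of this three-atom chain are C6, with its two alkyl groups, and O1. In `C[C:3]#[C:9]CC#N`, the triple bond joins C3 and C9. C3 has a methyl group, and C9 has a cyanomethyl group, a methylene with the cyano group on it.

Each end of the chain has to reach one alkyne carbon, and the two alkyne carbons carry different groups. That leaves two ways to pair them. Path 2 joins C6 to C9 and O1 to C3: `CCC/[C:6](C)=[S+:7]/[O-:1].C[C:3]#[C:9]CC#N>>CCC[C@@:6]1(C)[S:7][O:1][C:3](C)=[C:9]1CC#N`. Path 1 joins C6 to C3 and O1 to C9: `CCC/[C:6](C)=[S+:7]/[O-:1].C[C:3]#[C:9]CC#N>>CCC[C@@:6]1(C)[S:7][O:1][C:9](CC#N)=[C:3]1C`. Two bonds form on each path. On both, C6-S7 drops to a single bond and the triple bond C3-C9 drops to a double bond. Both products hold a five-membered ring of C6, S7, O1 and the two alkyne carbons, with sulfur and oxygen bonded to each other. In `CCC[C@@:6]1(C)[S:7][O:1][C:3](C)=[C:9]1CC#N`, from path 2, the cyanomethyl group stands on the ring carbon bonded to C6, and the methyl group stands on the ring carbon bonded to O1. In `CCC[C@@]1(C)SOC(CC#N)=C1C`, from path 1, these two groups swap places.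

The forecaster reasoned that two effects would decide the pairing. It argued that C6 would be the large end of the chain and O1 the slim end. It thought that the cyanomethyl group on C9 would be larger than the methyl group on C3, and that C6 should therefore pair with C3. The forecaster judged that the carbon end of the chain would be the nucleophilic one. The forecaster argued that the cyanomethyl group would pull electron density through its methylene and leave C3 as the more electrophilic alkyne carbon. It reasoned that both effects would point the same way. The forecaster expected that path 1 would have the lower barrier.

What follows is electronic energy at ωB97M-V/def2-TZVP on geometries from B3LYP-D3(BJ)/def2-SVP in the gas phase wherever nothing else is named, with each barrier counted from the separated molecules. On the two barriers: the blind forecast that path 1 would have the lower barrier does not hold: the barrier in electronic energy above the separated molecules at ωB97M-V/def2-TZVP//B3LYP-D3(BJ)/def2-SVP in the gas phase on path 1, 24.1 kcal/mol, and that on path 2, 24.3 kcal/mol, are about the same.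

Now the geometry at the two saddle points. Both have the reacting atoms in a ring of five atoms. The distances to read are the two forming bonds on each path. The calculation has C6-C9 at 2.26 Å and O1-C3 at 2.14 Å at the transition state of path 2. The swapped pairing shows C6-C3 at 2.29 Å and O1-C9 at 2.10 Å at the transition state of path 1.

Back to the energies, with the two paths set side by side: the barrier in electronic energy above the separated molecules at ωB97M-V/def2-TZVP//B3LYP-D3(BJ)/def2-SVP in the gas phase of path 2 and that of path 1 lie 0.2 kcal/mol apart, which counts as about the same. Path 1 and path 2 lie too close to name a winner.

Next, the bonds at the saddle points. Bond orders are Wiberg bond orders in the IAO basis, at B3LYP-D3(BJ)/def2-SVP. How far have they come? The two paths are about the same in the mean share of their change in bond order that the two forming bonds have made and the synchronicity, all at the transition state. As for the position along the path, the transition state is early in both paths.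

The products are where the two paths part, with the methyl and cyanomethyl groups on opposite ring carbons. Comparing the two product ends, the reaction energy in electronic energy between the separate, relaxed molecules of the two sides at ωB97M-V/def2-TZVP//B3LYP-D3(BJ)/def2-SVP in the gas phase on path 2, -50.6 kcal/mol, is lower than that on path 1, -48.2 kcal/mol.

Worth keeping in these notes: the barrier in electronic energy above the separated molecules at B3LYP-D3(BJ)/def2-SVP in the gas phase on path 1, 14.4 kcal/mol, and that on path 2, 14.4 kcal/mol, are about the same.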